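`[N-:8]=[N+:7]=[O:3].COC(OC)[C:5](C)=[CH2:6]>>COC(OC)[C@:5]1(C)[O:3][N:7]=[N:8][CH2:6]1`

`[N-:8]=[N+:7]=[O:3].CC(C)(C)O[C:5](C)=[CH2:6]>>CC(C)(C)O[C@:5]1(C)[O:3][N:7]=[N:8][CH2:6]1`

The two reactions drawn here belong to one class: read from left to right, each is a 1,3-dipolar cycloaddition of nitrous oxide to an alkene.

In both the dimethoxymethyl member and the tert-butoxy member the dipole is the same molecule, nitrous oxide, a chain of three atoms N8, N7 and O3, drawn with a negative charge on N8 and a positive charge on N7. The alkene is built alike in both: C5 and C6 share the double bond, C6 is a methylene end with two hydrogens, and C5 carries a methyl group and one further group. Two bonds form, O3-C5 and N8-C6, so the oxygen end of the dipole bonds to the substituted carbon and the nitrogen end bonds to the methylene carbon. C5-C6 drops to a single bond, and O3-N7 drops to a single bond. The further group on C5 is the one change. In the dimethoxymethyl member it is a carbon bearing one hydrogen and two methoxy groups, attached to C5 through that carbon; in the tert-butoxy member it is an oxygen bearing a tert-butyl group, attached to C5 through that oxygen. Either way the group sits directly on C5, an atom that gains a bond. Each product is a five-membered ring of C5, O3, N7, N8 and C6, with a double bond between N7 and N8, and the methyl group and the varied group both remain on C5.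

A gap is called only where it is larger than 1.0 kcal/mol; the energies in both media rest on the geometries optimised in the gas phase; for either member a barrier is the height above the separated molecules; the barriers are told in electronic energy, all of them at B3LYP-D3(BJ)/def2-SVP. The dimethoxymethyl member comes to a barrier of 21.4 kcal/mol in the gas phase, the tert-butoxy member to one of 20.7 kcal/mol, a gap of 0.7 kcal/mol: too close to call. In a conductor-like polarizable continuum model of toluene one finds a barrier of 21.7 kcal/mol for the dimethoxymethyl member and of 20.2 kcal/mol for the tert-butoxy member; the tert-butoxy member's is the lower by 1.5 kcal/mol. Between the gas phase and the conductor-like model of toluene the two barriers move by +0.3 kcal/mol (the dimethoxymethyl member) and -0.5 kcal/mol (the tert-butoxy member); with its sign, as the tert-butoxy member's barrier less the dimethoxymethyl member's, the gap reads -0.7 kcal/mol and then -1.5 kcal/mol: a move of 0.8 kcal/mol. Across 107 counted pairs of 124 reactions in this class, by size, the median move is 0.2 kcal/mol for a barrier and 0.3 kcal/mol for a gap, and eight gaps of ten move by 0.6 kcal/mol or less; of the 56 pairs whose gap is called in the gas phase, the order is kept in the conductor-like model of toluene by 54, turned round by none and too close to call for 2; the count holds this pair too. When a further pair of the class is taken up, the gap in the gas phase stands for the gap in the conductor-like model of toluene, give or take 0.6 kcal/mol in eight cases of ten; the barriers themselves move no further in this class: 0.2 kcal/mol in the median against 0.3 kcal/mol; the 0.6 kcal/mol comes from the spread of the gaps' moves and holds nothing of the error of the continuum model. Worked on this pair: a move of 0.8 kcal/mol, beyond the 0.6 kcal/mol that eight of ten keep; the order of the two is too close to call in the gas phase and called in the conductor-like model of toluene, with the tert-butoxy member the lower.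

How often such an estimate holds was counted on some computed cases of the class; for further cases it may hold less often.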